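The forecaster could see the drawn structures, the bonds that change, the level and the medium. It could see no number of the calculation. The reaction before it was `[O:2]([C@H:6]1[C@@H:4]2[C@@H](NC3S[C@](C(C)C)(C)C(N=3)=O)C[C@@H](C2)[C@H]1O)[C:7](=[O:9])C>>C[C:7](=[O:2])[OH:9].N(C1=NC(=O)[C@@](C(C)C)(C)S1)[C@@H]1[C:4]2=[CH:6][C@H](O)[C@@H](C1)C2`.

The reaction is a loss of acetic acid from an acetate.

Which bonds change? In the reactant H4 sits on C4, and O2 joins C6 to the acetyl carbon C7, which also bears the carbonyl oxygen O9. O9-H4 forms, while O2-C6 and C4-H4 break. C7-O9 turns into a single bond, C7-O2 becomes a double bond, and C6-C4 becomes double.

What did the forecaster make of these structures? The forecaster reasoned that C4 is a bridgehead of the bicyclic cage. It expected the new double bond at C4 to be badly twisted, with poor overlap between the orbitals at C4 and C6. The forecaster reasoned that much of the cost of that twisted alkene would appear at the saddle point and raise the barrier. It also expected the bridgehead hydrogen to be hard to bring within reach of O9 without distorting the cage.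

The same twist shaped its picture of the saddle point. The forecaster reasoned that the alkene could give no help, so it pictured an ion-pair-like transition state. O2-C6 was expected to stretch far ahead of the proton transfer. Once the acetate had largely separated, its carbonyl oxygen should become basic and take the proton. The forecaster expected that proton to be partway across at the saddle point.

How high does the barrier lie? Behind both energies and geometries stands OrbMol v2, a neural network potential. The potential stands in for ωB97M-V with def2-TZVPD. The electronic energies were corrected by a small network taught on like steps at the potential's target DFT level. The scale is gas-phase electronic energy, from the minimum at the start of the path. The computation gives a 72.9 kcal/mol barrier. The blind guess of 64.0 kcal/mol for the barrier came out 8.9 kcal/mol too low. The step as a whole comes out with a 61.8 kcal/mol reaction energy from the first minimum to the last, the products staying together as one complex. The barrier belongs to one initial conformer.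

How long is the breaking carbon-oxygen bond? The computed structures have O2-C6 measuring 1.44 Å at the path's reactant end and an O2-C6 distance of 2.17 Å in the transition structure. The forecast of 2.40 Å for O2-C6 lay 0.23 Å too long.

What of the other bonds at the saddle point? The hydrogen's bond to carbon shows C4-H4 measuring 1.09 Å at the reactant end and a C4-H4 distance of 1.65 Å in the transition state. Bond orders are Wiberg's, taken from GFN2-xTB. The transition state has O2-C6 with a bond order of 0.16 in the transition state, with C4-H4 with a bond order of 0.15 and O9-H4 with a bond order of 0.68. By these bond orders the two breaking bonds are about level, so the guess that O2-C6 would be far ahead of the proton transfer did not hold at the saddle point. The acetyl carbon carries C7-O9 with a bond order of 1.28 and C7-O2 with a bond order of 1.60. The ring has C6-C4 with a bond order of 1.55.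

Where does H4 stand? The optimised saddle point has O9-H4 of length 1.05 Å in the transition state, and the product has O9-H4 measuring 0.98 Å at the path's end. The blind forecast of 1.30 Å for O9-H4 at the saddle point turned out 0.25 Å too long. Electronic energies include no zero-point energy, and a hydrogen moves in this step. The drawing leaves out a hydrogen bond from a hydroxyl hydrogen to O2, present at all three points.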